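`CC(C)[N+:1](=[CH2:6])[B-:4](F)(F)[CH2:2]/[CH:8]=[CH:5]/C>>CC(C)[N:1]([CH2:6][C@H:5](C)[CH:8]=[CH2:2])[B:4](F)F`

`CCC[N+:1](=[CH2:6])[B-:4](F)(F)[CH2:2]/[CH:8]=[CH:5]/C>>CCC[N:1]([CH2:6][C@@H:5](C)[CH:8]=[CH2:2])[B:4](F)F`

The pair shown is made of two reactions of a single class: each time, from left to right as drawn, a transfer of the allyl group from boron to the imine carbon within the adduct of an allylborane with an imine, over a ring of six, giving an aminoborane.

The single change between the two reactions is the group on N1: isopropyl in the isopropyl member, propyl in the propyl member. On the left-hand side of each reaction stands one molecule, with a positive formal charge on N1 and a negative formal charge on B4. N1 is joined to B4 by a single bond and to the methylene carbon C6 by a double bond. B4 bears two fluorine atoms and a chain that runs from C2 through C8 to C5, with a double bond between C8 and C5 and a methyl group on C5. On the right-hand side of each reaction stands one molecule with no formal charges. It has a bond that the left-hand side lacks, C5-C6, and C2-B4 is gone. C5-C8 drops to a single bond, C8-C2 rises to a double bond, and N1-C6 drops to a single bond. C2 is now the methylene end of a vinyl group on C5. The changed group sits on N1 on both sides: on an atom of the bond N1-C6, and next to C6 and B4.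

The structures of reactants and products were optimised once, at B3LYP-D3(BJ)/def2-SVP, and both levels use them; two reaction energies within 1.0 kcal/mol of each other are too close to call; otherwise the more negative one is named as the lower; one definition serves both members: right-hand side less left-hand side, taken between the reactant and the product, each at its lowest located minimum; only the level changes; the reaction energies stay electronic and in the gas phase.

At B3LYP-D3(BJ)/def2-SVP the isopropyl member shows a reaction energy of -22.3 kcal/mol, the propyl member one of -23.3 kcal/mol: a difference of 1.0 kcal/mol, too close to call.

At ωB97M-V/def2-TZVP the reaction energy of the isopropyl member is -23.0 kcal/mol and that of the propyl member -25.0 kcal/mol, so that the propyl member lies 2.0 kcal/mol lower.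

On paper, the propyl member's reaction forwards and the isopropyl member's backwards add up to an exchange, whose energy is the propyl member's reaction energy less the isopropyl member's.

From B3LYP-D3(BJ)/def2-SVP to ωB97M-V/def2-TZVP, -0.7 kcal/mol is the shift of the isopropyl member's reaction energy and -1.7 kcal/mol that of the propyl member's: the difference goes from -1.0 kcal/mol to -2.0 kcal/mol, a change of 1.0 kcal/mol.

Within the class (182 counted pairs from 134 reactions), this change of level shifts a reaction energy by 0.6 kcal/mol and the difference within a pair by 0.6 kcal/mol, median sizes; in eight pairs out of ten the difference changes by at most 1.0 kcal/mol; ranking is possible at B3LYP-D3(BJ)/def2-SVP for 102 pairs: at ωB97M-V/def2-TZVP the ranking comes out the same in 89, opposite in none, too close to call in 13; this pair was itself counted for the class.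

Looking ahead to the next pair of this class, no correction is applied: the difference at B3LYP-D3(BJ)/def2-SVP is taken over at ωB97M-V/def2-TZVP, and eight times out of ten that misses by 1.0 kcal/mol or less; in 89 of the 102 ranked pairs the lower member stays the same; single reaction energies are shifted no more than differences in this class: 0.6 kcal/mol against 0.6 kcal/mol in the median; the accuracy of either level is not what these counts test.

For this pair the rule is off by 1.0 kcal/mol, a miss within the 1.0 kcal/mol that covers eight pairs in ten; and a ranking is possible at ωB97M-V/def2-TZVP (the propyl member lower) but not at B3LYP-D3(BJ)/def2-SVP.

How often such an estimate holds was counted on some computed cases of the class; for further cases it may hold less often.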